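Two bonds form between an imine and an amide: `[H]/[N:5]=[CH:3]/C.N[CH:9]=[O:2]>>C[C@@H:3]1[O:2][C@H:9](N)[NH:5]1`. As drawn, the imine of acetaldehyde and formamide join across their double bonds into a saturated ring of four atoms that holds one oxygen and one nitrogen. N5-C9 forms and C3-O2 forms, while the carbonyl double bond and the imine double bond each become a single bond of that ring. In the calculation, the reactant end of the path is one complex in which the two partners lie side by side.

Reactant end of the path, transition state, product end: in that order, the Wiberg orders (IAO basis, at B3LYP-D3(BJ)/def2-SVP) of the bonds that change: N5-C9 0.00, 0.36, 0.95; C3-O2 0.00, 0.47, 0.94; C9-O2 1.74, 1.20, 0.91; C3-N5 1.96, 1.30, 0.98. A synchronicity of 1 would mean that the bonds that form or break (N5-C9 and C3-O2) have all gone through the same share of their change in bond order at the transition state; it is 0.86, and the bonds that only change their order are not counted in it.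

Again reactant end, transition state, product end of the path: the labelled atoms' IAO charges, at B3LYP-D3(BJ)/def2-SVP, in e: C9 0.31, 0.35, 0.30; O2 -0.48, -0.52, -0.43; C3 0.08, 0.21, 0.22; N5 -0.42, -0.62, -0.47. N5 is the imine nitrogen, which bears one hydrogen, is doubly bonded to C3 and ends in the ring beside the carbon that carries the amino group; N5 is more negative at the transition state than at either end of the path: by 0.20 e than at the reactant end, by 0.15 e than at the product end. C3 is the imine carbon, which carries the methyl group and one hydrogen and meets the carbonyl oxygen in the ring; on the way to the transition state C3 has become more positive by 0.13 e: the largest such shift among the labelled atoms. Taken together, the labelled atoms bear more charge, whatever its sign, at the transition state than at either end of the path. Added up over the changing bonds that end at one atom, the Wiberg orders at the reactant end of the path, at the transition state and at the product end come to: N5 (N5-C9 and C3-N5): 1.96, 1.66, 1.93, lowest at the transition state; C3 (C3-O2 and C3-N5): 1.96, 1.77, 1.92, lowest at the transition state. Lowest at the transition state, by 0.10 or more against both ends, in 95, neither lowest nor highest by that much in 5, highest in 0: that is how the sum of the orders of an atom's changing bonds stands in every 100 labelled atoms, in the steps computed for this set as this one was, that have two or more such bonds and are more negative at the transition state than at either end of the path; N5 is among the 95 with the lowest sum at the transition state.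

For the closure of the ring at N5-C9 and C3-O2 through a transition state in which the reacting atoms form a ring of four atoms, the calculation gives a 47.4 kcal/mol barrier in electronic energy above the separated molecules at ωB97M-V/def2-TZVP//B3LYP-D3(BJ)/def2-SVP in the gas phase.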